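Here is the problem. You are given the reaction `C[CH:5]([C:7](N)=O)/[C:8](N)=[N:3]/O>>C/[CH:5]=[C:8](/N)[N:3](O)[C:7](N)=O`, in which one molecule rearranges into one molecule. Energies are given in electronic energy at B3LYP-D3/TZVP in the gas phase, unless something else is named, and a barrier is counted from the reactant as the data set optimised it on its own. The energies are the RGD1 data set's own, at B3LYP-D3/TZVP; the set assigned the saddle point to this reaction with a trained classifier and reports no path followed from it at a DFT level; bond orders and charges are ours, at B3LYP-D3(BJ)/def2-SVP on the data set's geometries. How high is the barrier in that convention, and how long are N3-C7 and C7-C5 at the transition state?

Now the solution, and you begin with the drawn structures. In the reactant, C5 carries a methyl group, the carboxamide carbon C7 and the amidoxime carbon C8. C8 holds an amino group and is doubly bonded to N3, and N3 bears the hydroxyl group. What do you see in the product? C7, still with its amino group and its oxygen, now sits on N3. The bond N3-C7 forms, and C7-C5 breaks. The carboxamide group has changed its place from carbon to nitrogen across C8. The skeleton between the two sites is redrawn as well: C8-C5 rises to a double bond, and N3-C8 drops to a single bond.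

Which atoms take part? Count them: N3, C7, C5 and C8. They close a ring of four atoms at the transition state, with C7 held between the atom it is bonded to in the reactant and the atom it is bonded to in the product.

How tightly is C7 held on each side? The calculation gives N3-C7 at 1.53 Å and C7-C5 at 2.22 Å at the transition state.

How far has each bond changed? You need a definition here: by bond order is meant the Wiberg bond order in the IAO basis, by charge the IAO charge, at B3LYP-D3(BJ)/def2-SVP on the data set's geometries. The calculation finds that N3-C7 has made 76% of its change in bond order at the transition state. It also finds that C7-C5 has made 64% of its change in bond order. For the two as a pair, on average the two forming and breaking bonds stand at 70% of their change in bond order, and the saddle point is late. And the two bonds of the skeleton? At the same geometry the calculation gives C8-C5 with a bond order of 1.09 at the transition state and N3-C8 with a bond order of 1.39.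

Is the charge spread unevenly over the ring? The calculation puts 0.47 e on C7 and -0.38 e on C5.

What does this four-membered arrangement cost? The calculation gives a barrier of 66.2 kcal/mol in electronic energy at B3LYP-D3/TZVP in the gas phase (above the reactant as the data set optimised it on its own). Where does the product stand? For the balance of the two sides the calculation gives a reaction energy of 17.6 kcal/mol in electronic energy at B3LYP-D3/TZVP in the gas phase (between the molecules of the two sides, each as the data set optimised it on its own). And the way back? For the back reaction it gives a 48.6 kcal/mol reverse barrier in electronic energy at B3LYP-D3/TZVP in the gas phase (above the product as the data set optimised it on its own).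

The answer: a barrier of 66.2 kcal/mol in electronic energy at B3LYP-D3/TZVP in the gas phase (above the reactant as the data set optimised it on its own); N3-C7 at 1.53 Å and C7-C5 at 2.22 Å at the transition state.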